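The frontier orbital energies of the two partners open the analysis of the step `O=[C:6]=[C:4](F)F.C[C:9]#[C:5]Br>>C[C:9]1=[C:5](Br)[C:4](F)(F)[C:6]1=O`. Partner A is `O=[C:6]=[C:4](F)F`, which bears C4 and C6, and partner B is `C[C:9]#[C:5]Br`, which bears C5 and C9. The calculation places the HOMO of partner A at -6.6 eV at B3LYP-D3(BJ)/def2-SVP and the LUMO of partner A at -2.8 eV at B3LYP-D3(BJ)/def2-SVP. Partner B has the HOMO of partner B at -6.9 eV at B3LYP-D3(BJ)/def2-SVP and the LUMO of partner B at 0.3 eV at B3LYP-D3(BJ)/def2-SVP. Which pairing of a filled with an empty orbital lies closer? The gap from the HOMO of partner A to the LUMO of partner B at B3LYP-D3(BJ)/def2-SVP, 6.9 eV, is larger than the gap from the HOMO of partner B to the LUMO of partner A at B3LYP-D3(BJ)/def2-SVP, 4.2 eV.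

The step drawn here, read from left to right, is a [2+2] cycloaddition of a ketene with an alkyne to a cyclobutenone. C4 carries two fluorine atoms and C6 the carbonyl oxygen, while C5 carries bromine and C9 a methyl group. Two bonds form, C4-C5 and C6-C9. C4-C6 drops to a single bond, and C9-C5, drawn triple in partner B, is drawn double in the product. The product contains a four-membered ring. Do the two new bonds develop at one pace, and which partner gives electrons on the way to the saddle point?

The optimised saddle point has a single imaginary frequency of 344i cm-1 and 2.81 Å for C4-C5 and 1.94 Å for C6-C9 at the transition state. Bond orders are Wiberg bond orders in the IAO basis and charges are IAO charges, at B3LYP-D3(BJ)/def2-SVP. The new bonds there stand at a C4-C5 bond order of 0.08 at the transition state and a C6-C9 bond order of 0.36. The two multiple bonds of the partners have a C4-C6 bond order of 1.49 and a C9-C5 bond order of 2.35. Along the path C6-C9 changes before C4-C5. The path runs in one stage, and the transition state is early. As for the direction of electron flow, partner B has given up 0.23 e of charge at the transition state.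

How high is the climb to this point? Unless something else is named, an energy here is an electronic energy at B3LYP-D3(BJ)/def2-TZVP on geometries from B3LYP-D3(BJ)/def2-SVP in the gas phase and a barrier is counted from the complex of the two partners. The calculation gives a barrier that comes to 8.1 kcal/mol above the complex of the two partners, in electronic energy at B3LYP-D3(BJ)/def2-TZVP//B3LYP-D3(BJ)/def2-SVP in the gas phase. What does it cost to bend each partner into shape? The electronic distortion energy of partner A at B3LYP-D3(BJ)/def2-SVP in the gas phase, 14.7 kcal/mol, is larger than that of partner B, 4.5 kcal/mol. Where does the step end? The path closes with a -71.1 kcal/mol reaction energy between the minima at the two ends of the path, in electronic energy at B3LYP-D3(BJ)/def2-TZVP//B3LYP-D3(BJ)/def2-SVP in the gas phase.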